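Two bonds to hydrogen have to change in `CO[C:6](=[CH:4]/[CH:9]=[CH2:11])/[CH:8]=[CH:3]\[CH3:1]>>CO[C:6](/[CH:4]=[CH:9]\[CH3:11])=[CH:8]/[CH:3]=[CH2:1]`: H1-C11 forms and H1-C1 breaks. As drawn, from left to right, this step is a [1,7]-sigmatropic hydrogen shift. The reactant `C=C/C=C(\C=C/C)OC` is an open chain of seven carbon atoms, running C1, C3, C8, C6, C4, C9, C11, with three conjugated double bonds: between C3 and C8, between C6 and C4, and between C9 and C11. C1, at one end of the chain, is a methyl carbon bearing H1 and two further hydrogens, and a single bond joins it to C3. C11, at the other end, is a methylene carbon bearing two hydrogens. C3, C8, C4 and C9 each bear one hydrogen. C6, the middle atom of the chain, bears a methoxy group and no hydrogen, and the methoxy oxygen has no bond on the list of changes. The double bond between C8 and C3 is drawn with C1 and C6 cis, and the double bond between C6 and C4 with C8 and C9 cis. Every carbon-carbon bond along the chain changes its order. C1-C3, C8-C6 and C4-C9 each rise to a double bond; C3-C8, C6-C4 and C9-C11 each drop to a single bond. In the product `C=C/C=C(\C=C/C)OC`, C11 is the methyl carbon, now bearing the former H1, and C1 is a methylene end. The methoxy group stays on C6. Unlabelled, the two sides are the same structure, and the labels alone tell them apart. Barriers from the reactant at its lowest located minimum, in electronic energy, in the gas phase, on geometries optimised at B3LYP-D3(BJ)/def2-SVP. From M06-2X/def2-TZVP to ωB97M-V/def2-TZVP this step's barrier goes from 26.8 kcal/mol to 28.2 kcal/mol: by +1.4 kcal/mol. Its class, 151 steps computed alike, has a median of +1.4 kcal/mol for that change, with eight of ten from +1.0 kcal/mol to +1.9 kcal/mol: this step lies inside that span. Add the class's median to a barrier at M06-2X/def2-TZVP: in eight of ten or more of these steps the sum lay within 0.5 kcal/mol of the barrier at ωB97M-V/def2-TZVP; on a next step of the class allow for as much. Tried on this step: 28.2 kcal/mol expected, 28.2 kcal/mol found at ωB97M-V/def2-TZVP: off by 0.0 kcal/mol, inside the allowance.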